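`C1C[C:8](=[O+:3][O-:9])C1.FC(F)(F)CC[SH:6]`

Two methylene groups separate the sulfur S6 from a trifluoromethyl group, and C8 is a ring atom bearing a chain of two oxygens, in the reaction as drawn: `C1C[C:8](=[O+:3][O-:9])C1.FC(F)(F)CC[SH:6]>>FC(F)(F)CC[S:6][C:8]1([O:3][OH:9])CCC1`. As drawn, from left to right, this step is an addition of the S-H bond of a single thiol molecule across a carbonyl oxide, computed in the gas phase. Two molecules stand on the left. The carbonyl oxide `[O-:9][O+:3]=[C:8]1CCC1` is a four-membered carbon ring carrying an oxygen-oxygen unit. Its formal charges sit on those two oxygens: plus on O3, the atom double-bonded to C8, and minus on the terminal O9. In the thiol `FC(F)(F)CC[SH:6]`, H6 is the hydrogen on S6, and S6 has one carbon neighbour. One molecule stands on the right, `[OH:9][O:3][C:8]1([S:6]CCC(F)(F)F)CCC1`, and it has no formal charges. Two bonds are new there: C8-S6 links the sulfur to the ring carbon, and O9-H6 caps the terminal oxygen as the end of a hydroperoxy group. One bond is gone, S6-H6. C8-O3 drops to a single bond. C8 has three bonded neighbours on the left and four on the right, and in the product it bears a thioether sulfur and a hydroperoxy group on the same atom. S6 is bonded to two carbons in the product. The class is one in which two molecules become one; energies, geometries and harmonic frequencies alike come from B3LYP-D3(BJ)/def2-SVP, gas phase; each reaction energy is the difference between the separate, relaxed molecules of the two sides: what the product side has, less what the reactant side has; each species counts as an ideal gas at 1 atm, 298.15 K; what is called the entropy term is minus the temperature times the change of entropy: plus where entropy is lost, minus where it is gained. This step's reaction energy is -49.6 kcal/mol in electronic energy and -32.1 kcal/mol in free energy: a correction of +17.5 kcal/mol. By itself the entropy term is +13.5 kcal/mol: of two molecules' translation and rotation only one molecule's is left in the product; beside the entropy term stands +4.0 kcal/mol of zero-point energy and thermal enthalpy. Taking every class together, over 30,148 computed steps in which two molecules become one, none larger than 28 non-hydrogen atoms, the corrections have their median at +18.1 kcal/mol; +16.0 kcal/mol to +19.8 kcal/mol holds four in five; for a step whose class is not counted, that gives the rule by the count of molecules: electronic reaction energy plus 18.1 kcal/mol, margin 2.1 kcal/mol. That count is mostly of cycloadditions, though, and a whole class of any kind can lie outside its margin, often at about 15 kcal/mol. Within the class, over 92 counted steps, the correction has its median at +17.8 kcal/mol; +17.0 kcal/mol to +19.1 kcal/mol holds four of five; this step's own correction lies inside that range. The reaction energy in free energy of a further step of this class is estimated as its electronic reaction energy plus 17.8 kcal/mol, the margin being 1.3 kcal/mol, and at least four in five of the counted corrections lie that near the median; both margins are on the correction between the two kinds of energy, neither on the level's own error. On this step, by the count of molecules alone, -49.6 kcal/mol plus 18.1 kcal/mol gives -31.5 kcal/mol, which lies 0.6 kcal/mol from the computed -32.1 kcal/mol: inside the count's margin of 2.1 kcal/mol. The class's rule yields -49.6 kcal/mol plus 17.8 kcal/mol, that is -31.8 kcal/mol, and leaves 0.3 kcal/mol to the computed -32.1 kcal/mol: inside the class's margin of 1.3 kcal/mol; on this step the class's rule is the closer of the two.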